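What the forecaster could see was the drawn structures, the bonds that change, the level and the medium; what it could not see was any number of the calculation. The step in question is `C[C:7]1=[CH:5][CH2:8][CH:9]=[C:6](c2cccc(F)c2)[CH2:4]1>>C[c:7]1[cH:5][cH:8][cH:9][c:6](-c2cccc(F)c2)[cH:4]1.[H][H]`. As drawn, from left to right, this step is a loss of dihydrogen from a cyclohexa-1,4-diene to an arene.

The reactant has a six-membered carbon ring with double bonds between C5 and C7 and between C6 and C9. C4 and C8 stand across the ring from each other, and each carries two hydrogens. H4 on C4 and H8 on C8 are the ones that leave. The methyl group sits on C7 and the fluorophenyl group on C6, and both stay where they are in the product. Two bonds break, H8-C8 and C4-H4, and one forms, H8-H4.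

From these structures the forecaster reasoned that H8 and H4 would leave in one concerted transfer with no intermediate. It expected the cost to come mainly from stretching two bonds to hydrogen before the gain of the arene ring could be paid back, and it mistook them for strong ones, though both are doubly allylic and weak for C-H bonds. The forecaster judged that the methyl and fluorophenyl groups would matter little because neither stood on a carbon losing hydrogen. A high intrinsic cost set against a strong drive toward the arene should place the transition state near the middle of the path. The two departing hydrogens should at that point share a bond still noticeably longer than in free dihydrogen. The forecaster concluded with a figure for the barrier and a distance each for C4-H4 and H8-H4. It also expected a central transition state.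

The geometry comes next, starting from the two bonds that must break. The optimised reactant has C4-H4 at 1.11 Å at the reactant end of the path and H8-C8 at 1.11 Å. The stretched bond on C4 then appears with C4-H4 at 1.50 Å at the transition state. The forecast of 1.45 Å for C4-H4 is 0.05 Å shorter than the calculated value and counts as a hit. Across the ring, H8-C8 at the transition state, 1.51 Å, and C4-H4, 1.50 Å, are about the same.

The departing molecule is the other end of the story. The hydrogen molecule that leaves has H8-H4 at 0.76 Å at the product end of the path. On the way there the optimised geometry holds H8-H4 at 1.03 Å at the transition state. The forecast of 1.05 Å for H8-H4 is 0.02 Å longer than the calculated value and counts as a hit.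

The energy of the step is the next question. What follows is electronic energy at ωB97M-V/def2-TZVP on geometries from B3LYP-D3(BJ)/def2-SVP in the gas phase wherever nothing else is named, with each barrier counted from the minimum at the reactant end of the path. The balance between reactant and products is a reaction energy of 0.7 kcal/mol in electronic energy between the minima at the two ends of the path at ωB97M-V/def2-TZVP//B3LYP-D3(BJ)/def2-SVP in the gas phase. The climb itself comes out as a barrier in electronic energy above the minimum at the reactant end of the path at ωB97M-V/def2-TZVP//B3LYP-D3(BJ)/def2-SVP in the gas phase that comes to 50.0 kcal/mol. The blind forecast of 43.0 kcal/mol for the barrier in electronic energy above the minimum at the reactant end of the path at ωB97M-V/def2-TZVP//B3LYP-D3(BJ)/def2-SVP in the gas phase lies 7.0 kcal/mol under the calculated value.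

What remains is the look of the transition state. Bond orders are Wiberg bond orders in the IAO basis and charges are IAO charges, at B3LYP-D3(BJ)/def2-SVP. The three bonds to hydrogen stand at an H8-C8 bond order of 0.45 at the transition state, a C4-H4 bond order of 0.46 and an H8-H4 bond order of 0.43. The ring bonds at C8 carry a C8-C5 bond order of 1.19 and a C8-C9 bond order of 1.20. Those at C4 carry a C7-C4 bond order of 1.17 and a C4-C6 bond order of 1.16. The two bonds drawn double in the reactant carry a C5-C7 bond order of 1.67 and a C6-C9 bond order of 1.62.

The departing atoms can be followed by their charges as well. The atom H8 bears a charge of 0.14 e on H8 at the reactant end of the path and a charge of 0.03 e on H8 at the transition state. Its partner H4 bears a charge of 0.13 e on H4 at the reactant end of the path and a charge of 0.04 e on H4 at the transition state.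

Progress along the path can be stated bond by bond. H8-C8 has covered 51% of the way to its product bond order, and C4-H4 has covered 50% of the way to its product bond order. Along the path H8-C8 and C4-H4 change together. H8-H4 has covered 43% of the way to its product bond order at the transition state. The path has a single stage, with a synchronicity of 0.94 at the transition state. The three forming and breaking bonds have made 48% of their change in bond order on average at the transition state. The blind forecast that the transition state would be central holds: the transition state is central.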